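The forecaster pictured the left-hand ring in `O=c1o[cH:5][cH:9][cH:8][c:2]1C(F)(F)F.CN(C)C(=O)[C:7]#[CH:6]>>CN(C)C(=O)[C:7]1=[CH:6][C@@:2]2(C(F)(F)F)C(=O)O[C@@H:5]1[CH:9]=[CH:8]2` as a four-carbon diene closing at C2 and C5 onto the two ends of the alkyne. The step drawn here, read from left to right, is a Diels-Alder reaction of a 2-pyrone with an alkyne. Partner A is `O=c1o[cH:5][cH:9][cH:8][c:2]1C(F)(F)F`, which bears C2, C5, C8 and C9, and partner B is `[CH:6]#[C:7]C(=O)N(C)C`, which bears C6 and C7. In partner A, C2 bears the trifluoromethyl group and C5 is bonded to the ring oxygen. In partner B, C7 bears the dimethylamide group and C6 carries the terminal hydrogen. Two bonds form, C2-C6 and C5-C7, and the drawn product is bicyclic with the ester bridge intact.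

The forecaster argued that the cost would lie in lost delocalization in the ring and in bending the linear alkyne. It reasoned that the trifluoromethyl group would withdraw from the ring and that the amide carbonyl would withdraw from the alkyne. The forecaster concluded that neither partner would be a good donor and that the orbital gap would stay large. It assumed that bringing the two partners together would add a further cost in free energy through lost entropy. The forecaster inferred its barrier above the complex from these costs. For the geometry, the forecaster expected C2-C6 to be the longer forming bond because it mistook C2 for the less nucleophilic end of the diene, though C2 is the more nucleophilic one. It reasoned, mistakenly, that the oxygen lone pair should raise the donor character at C5, when the lone pair in fact raises it at C9 and C2, and inferred from that mistaken premise that C5-C7 should be somewhat more advanced. The forecaster assumed that alkyne closures would be fairly synchronous and that the two distances would lie close together. The forecaster pictured both bonds as still long at the transition state and the ring as only partly pyramidalized. It concluded that the transition state would sit in the middle of the path.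

The calculation comes next. The path has a single stage. For the energies, the level is ωB97M-V/def2-TZVP//B3LYP-D3(BJ)/def2-SVP in the gas phase and the energies are given in free energy (harmonic, 1 atm), unless something else is named; a barrier is counted from the complex of the two partners. For the passage over the saddle point the calculation gives a barrier of 29.3 kcal/mol in free energy (harmonic, 1 atm) above the complex of the two partners at ωB97M-V/def2-TZVP//B3LYP-D3(BJ)/def2-SVP in the gas phase. The blind forecast of 29.0 kcal/mol for the barrier in free energy (harmonic, 1 atm) above the complex of the two partners at ωB97M-V/def2-TZVP//B3LYP-D3(BJ)/def2-SVP in the gas phase lies 0.3 kcal/mol under the calculated value and counts as a hit. Beyond the saddle point stands the bicyclic product, with a reaction energy in free energy (harmonic, 1 atm) between the minima at the two ends of the path at ωB97M-V/def2-TZVP//B3LYP-D3(BJ)/def2-SVP in the gas phase that comes to -25.1 kcal/mol.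

Next come the two forming bonds. The optimised structure at the saddle point has C2-C6 measuring 2.22 Å at the transition state. The forecast of 2.32 Å for C2-C6 is 0.10 Å longer than the calculated value and counts as a hit. At the oxygen-bearing end of the ring, the same structure has C5-C7 measuring 2.18 Å. As for C5-C7, the forecast of 2.18 Å for C5-C7 is exactly the calculated value and counts as a hit. The path ends with C2-C6 measuring 1.53 Å at the product end of the path and C5-C7 measuring 1.53 Å.

The bond orders are of Wiberg's kind, in the IAO basis and the charges are IAO charges, at B3LYP-D3(BJ)/def2-SVP. How far have the bonds come? The two forming bonds show a C2-C6 bond order of 0.34 at the transition state and a C5-C7 bond order of 0.34. Within the ring of partner A the saddle point has a C8-C9 bond order of 1.47, a C2-C8 bond order of 1.35 and a C9-C5 bond order of 1.36. The alkyne of partner B has a C6-C7 bond order of 2.41. C2-C6 has covered 34% of the way to its product bond order, and C5-C7 has covered 35% of the way to its product bond order. At the transition state, C5-C7 and C2-C6 are about equally far along. The two forming bonds have made 35% of their change in bond order on average at the transition state. The blind forecast that the transition state would be central does not hold: the transition state is early.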